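The question: in the step `C[C:4]#[N+:6][S-:9].CO[C:2]#[CH:3]>>CO[c:2]1[c:4](C)[n:6][s:9][cH:3]1`, which bonds change between which atoms, and what barrier does the calculation give for it? A methyl group sits on C4 of `C[C:4]#[N+:6][S-:9]`, and N6 stands between C4 and S9. A methoxy group sits on C2 of `CO[C:2]#[CH:3]`, bound through its oxygen, and C3 at the other end of the alkyne bears one hydrogen. As drawn, from left to right, this step is a 1,3-dipolar cycloaddition of a nitrile sulfide to an alkyne.

The nitrile sulfide offers a chain of three reacting atoms, C4, N6 and S9, with the methyl group at the C4 end and a bare sulfur at the S9 end. As drawn, C4-N6 is a triple bond, N6 carries a formal positive charge and S9 a formal negative charge. The alkyne offers two reacting atoms, C2 and C3, joined by a triple bond. Each end of the chain meets one end of the alkyne: C4 meets C2, the carbon with the methoxy group, and S9 meets C3, the carbon with the hydrogen. Two bonds form: C4-C2 is a new bond between the two substituted carbons, and S9-C3 is a new bond between sulfur and carbon. C4-N6 and C2-C3, each triple in its reactant, are ring bonds in the product. Every atom of both reactants stays in the product. The product `CO[c:2]1[cH:3][s:9][n:6][c:4]1C` is a neutral five-membered ring of three carbons, one nitrogen and one sulfur. In it C2 bears the methoxy group, C4 the methyl group and C3 its hydrogen, and N6 and S9 are ring neighbours.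

Electronic energies in the gas phase, barriers from the separated molecules; both levels on geometries from B3LYP-D3(BJ)/def2-SVP. From B3LYP-D3(BJ)/def2-SVP to ωB97M-V/def2-TZVP this step's barrier goes from 6.7 kcal/mol to 11.3 kcal/mol: by +4.6 kcal/mol. The 298 steps of its class computed alike show +3.9 kcal/mol in the median for that change, eight of ten between +3.2 kcal/mol and +5.3 kcal/mol: this step lies inside that span. A next step of this class computed alike: its barrier at B3LYP-D3(BJ)/def2-SVP plus the class's median, give or take 1.4 kcal/mol, is what to expect at ωB97M-V/def2-TZVP: it held in eight of ten or more of these steps. Tried on this step: 10.6 kcal/mol expected, 11.3 kcal/mol found at ωB97M-V/def2-TZVP: off by 0.7 kcal/mol, inside the allowance.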